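`CC(=O)[CH:7]=[N+:5]=[N-:6].CC[C:9](C)=[S:2]`

Which bonds have to be made and broken between the labelled atoms C7, S2, N6 and C9 in `CC(=O)[CH:7]=[N+:5]=[N-:6].CC[C:9](C)=[S:2]>>CC[C@:9]1(C)[N:6]=[N:5][C@@H:7](C(C)=O)[S:2]1`?

As drawn, from left to right, this step is a 1,3-dipolar cycloaddition of a diazo compound to a thiocarbonyl group.

What does the diazo compound bring? Its carbon C7 bears one hydrogen and an acetyl group and is double-bonded to N5. N5 carries the formal positive charge and is double-bonded to the terminal N6, which carries the formal negative charge.

What does the thiocarbonyl compound bring? Its carbon C9 bears a methyl and an ethyl group and is double-bonded to S2.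

Which bonds change? Two bonds form: C7-S2 joins the diazo carbon to sulfur, and N6-C9 joins the terminal nitrogen to the thiocarbonyl carbon. C7-N5 drops to a single bond, and S2-C9 drops to a single bond. No bond breaks outright in the drawing.

What is new in the product? A five-membered ring of S2, C7, N5, N6 and C9 has closed, and no formal charge remains. C7 now bears S2 and N5 beside its hydrogen and acetyl group; C9 bears S2 and N6 beside its methyl and ethyl groups. Both are drawn as stereocentres.

Both barriers are electronic energies in the gas phase, counted from the separated molecules, on geometries from B3LYP-D3(BJ)/def2-SVP.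

14.8 kcal/mol at B3LYP/def2-SVP, 5.7 kcal/mol at B3LYP-D3(BJ)/def2-SVP: this step's barrier moves by -9.1 kcal/mol between the two.

In its class the 47 steps computed alike have a median move of -8.4 kcal/mol; between -9.3 kcal/mol and -6.8 kcal/mol fall eight of ten moves: this step lies inside that span.

On a next step computed alike the B3LYP/def2-SVP barrier and the class's median together estimate the barrier that B3LYP-D3(BJ)/def2-SVP would give, allowance 1.6 kcal/mol: eight of ten or more of the steps counted came within the allowance.

If nothing is added, this step's barrier at B3LYP/def2-SVP is 9.1 kcal/mol off the one at B3LYP-D3(BJ)/def2-SVP; the sum with the median is 6.4 kcal/mol, 0.7 kcal/mol the distance left: within the allowance.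

The 47 steps counted include this step.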